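`C[C:5](=[O:7])[C@@H:3](C1CC1)[SiH3:4]`

The question: what does exchanging the cyclopropyl group on C3 for a 4-pyridyl group do to the barrier of the silyl shift from carbon to oxygen, and what does it do to the transition state?

The two reactants are `C[C:5](=[O:7])[C@@H:3](C1CC1)[SiH3:4]`, the cyclopropyl member, and `C[C:5](=[O:7])[C@@H:3](c1ccncc1)[SiH3:4]`, the 4-pyridyl member. In each, C3 carries a hydrogen, the silyl group and the group that varies, and it is bonded to the carbonyl carbon C5, which bears a methyl group and O7. The cyclopropyl group is a three-membered carbon ring. The 4-pyridyl group is a six-membered ring whose nitrogen stands opposite the point of attachment. Nothing else differs between the two reactants.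

The products as drawn are `C/[C:5](=[CH:3]\C1CC1)[O:7][SiH3:4]` and `C/[C:5](=[CH:3]\c1ccncc1)[O:7][SiH3:4]`. On the way there, Si4-O7 forms and Si4-C3 breaks, while C3-C5 rises to a double bond and C5-O7 drops to a single bond. The group that varies therefore sits directly on an atom that loses a bond.

The forecaster reasoned that C3 would take on negative character at the transition state. It expected a group able to delocalize that charge to lower the barrier. The forecaster argued that the 4-pyridyl ring would take charge directly from C3 and would conjugate with the forming double bond. The forecaster judged that the cyclopropyl group would accept little negative charge and would leave C3 less stabilised. The forecaster concluded that the 4-pyridyl member would have the lower barrier, and it guessed a size for the gap.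

Barriers are counted from the reactant at its lowest located minimum; unless something else is named they are given in electronic energy, in the gas phase, at ωB97M-V/def2-TZVP//B3LYP-D3(BJ)/def2-SVP. Concerning the order of the two members, the blind forecast that the 4-pyridyl member would have the lower barrier holds: the barrier in electronic energy above the reactant at its lowest located minimum at ωB97M-V/def2-TZVP//B3LYP-D3(BJ)/def2-SVP in the gas phase for the cyclopropyl member, 26.0 kcal/mol, is higher than that for the 4-pyridyl member, 23.7 kcal/mol. The blind forecast of 5.0 kcal/mol for the gap by which the 4-pyridyl member would lie below the other, both barriers taken in electronic energy above the reactant at its lowest located minimum at ωB97M-V/def2-TZVP//B3LYP-D3(BJ)/def2-SVP in the gas phase, came out 2.7 kcal/mol too large. Stated from one member to the other, the barrier in electronic energy above the reactant at its lowest located minimum at ωB97M-V/def2-TZVP//B3LYP-D3(BJ)/def2-SVP in the gas phase of the cyclopropyl member lies 2.3 kcal/mol above that of the 4-pyridyl member.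

The transition states come next. The bond orders are of Wiberg's kind, in the IAO basis, at B3LYP-D3(BJ)/def2-SVP. The bond to ask about now is Si4-C3, on the atom that carries the group, and then Si4-O7 at the other end of the chain. For this pair of bonds, the two members are about the same in the Si4-O7 distance, the Si4-C3 distance, the share of its change in bond order that Si4-O7 has made and the share of its change in bond order that Si4-C3 has made, all at the transition state. Within the 4-pyridyl member, Si4-C3 and Si4-O7 are about equally far along at the transition state of the 4-pyridyl member. As for the place of the saddle point on the path, the transition state is central in both members.

Where the step ends, the reaction energy in electronic energy between the separate, relaxed molecules of the two sides at ωB97M-V/def2-TZVP//B3LYP-D3(BJ)/def2-SVP in the gas phase for the cyclopropyl member, -8.5 kcal/mol, is higher than that for the 4-pyridyl member, -9.7 kcal/mol. Taken at the level of the geometries, the barrier in electronic energy above the reactant at its lowest located minimum at B3LYP-D3(BJ)/def2-SVP in the gas phase for the 4-pyridyl member, 26.4 kcal/mol, is lower than that for the cyclopropyl member, 29.4 kcal/mol.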